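Reading the drawing: `c1ccc([C:4]#[N+:5][S-:2])cc1` has a phenyl group on C4, and C4 is triple-bonded to N5, which carries S2 at the other end. N5 bears the formal plus charge and S2 the formal minus. Its partner `COC(=O)CC[C:6]#[CH:3]` is a terminal alkyne: C3 bears the hydrogen and C6 bears a methylene, and on that methylene sits the (methoxycarbonyl)methyl group. Two saturated carbons lie between C6 and the ester carbonyl. The other alkyne, `COC(=O)OC[C:6]#[CH:3]`, keeps C3, C6 and the methylene, but its methylene bears the methoxycarbonyloxy group, attached through an oxygen. The reaction as drawn is `c1ccc([C:4]#[N+:5][S-:2])cc1.COC(=O)CC[C:6]#[CH:3]>>COC(=O)CC[c:6]1[c:4](-c2ccccc2)[n:5][s:2][cH:3]1`: C4-C6 forms, S2-C3 forms, and a five-membered ring closes with the phenyl group on C4 and the side chain on C6. The phenyl partner is the same in both members. The one change sits on the methylene bound to C6. Neither group stands on an atom that gains a bond.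

The forecaster reasoned that the ester carbonyl would reach the triple bond only weakly. It reasoned that the acylated oxygen on the methylene would pull electron density out of the triple bond and lower its empty orbital. The forecaster pictured the filled orbital of the sulfur partner feeding that empty orbital, so the electron-poorer alkyne should be the better partner. The forecaster pictured a weak electrostatic contact between the carbonate oxygens and the sulfur end, and it thought the flexible ester chain would offer less. The forecaster judged both effects remote and expected a slight gap between the barriers. The methoxycarbonyloxy member was expected to have the lower barrier.

Unless the sentence names something else, read every energy as electronic energy at ωB97M-V/def2-TZVP on geometries from B3LYP-D3(BJ)/def2-SVP in the gas phase and every barrier as measured from the separated molecules. For the order of the two members, the blind forecast that the methoxycarbonyloxy member would have the lower barrier holds: the barrier in electronic energy above the separated molecules at ωB97M-V/def2-TZVP//B3LYP-D3(BJ)/def2-SVP in the gas phase for the (methoxycarbonyl)methyl member, 11.5 kcal/mol, is higher than that for the methoxycarbonyloxy member, 9.9 kcal/mol. Put as one difference, the barrier in electronic energy above the separated molecules at ωB97M-V/def2-TZVP//B3LYP-D3(BJ)/def2-SVP in the gas phase of the methoxycarbonyloxy member lies 1.6 kcal/mol below that of the (methoxycarbonyl)methyl member. The blind forecast of 1.2 kcal/mol for the gap by which the methoxycarbonyloxy member would lie below the other, both barriers taken in electronic energy above the separated molecules at ωB97M-V/def2-TZVP//B3LYP-D3(BJ)/def2-SVP in the gas phase, came out 0.4 kcal/mol too small, which counts as a hit.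

Now the transition states. Bond orders are Wiberg bond orders in the IAO basis, at B3LYP-D3(BJ)/def2-SVP. The changed group hangs off the methylene on C6. The two bonds to ask about are C4-C6 and S2-C3. S2-C3 and C4-C6 are about equally far along at the transition state of the (methoxycarbonyl)methyl member. At the transition state of the methoxycarbonyloxy member, S2-C3 and C4-C6 are about equally far along. Setting the pair side by side, the two members are about the same in the mean share of their change in bond order that the two forming bonds have made, the share of its change in bond order that C4-C6 has made, the share of its change in bond order that S2-C3 has made and the synchronicity, all at the transition state. As for the place on the path, the transition state is early in both members.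

Where the step ends: the reaction energy in electronic energy between the separate, relaxed molecules of the two sides at ωB97M-V/def2-TZVP//B3LYP-D3(BJ)/def2-SVP in the gas phase for the methoxycarbonyloxy member, -89.5 kcal/mol, is lower than that for the (methoxycarbonyl)methyl member, -84.6 kcal/mol.

One more pair of barriers comes from the calculation's geometry step. The calculation gives a barrier of 7.3 kcal/mol in electronic energy above the separated molecules at B3LYP-D3(BJ)/def2-SVP in the gas phase for the (methoxycarbonyl)methyl member. Beside it stands a barrier of 6.3 kcal/mol in electronic energy above the separated molecules at B3LYP-D3(BJ)/def2-SVP in the gas phase for the methoxycarbonyloxy member.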